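Looking at `[c:3]12c(ncs2)cc[c:6]([cH:8]1)NC(=O)c1c2c(ccc1)OCCO2.[CH3:2]>>c1(cccc2c1OCCO2)C(=O)N[C:6]1C=Cc2[c:3](scn2)[C@H:8]1[CH3:2]`, the forecaster thought that C8 would turn into a tetrahedral centre. It reasoned that a delocalized radical would spread over C6 and the ring positions conjugated with it. What happens here is an attack of a small carbon radical on a carbon of a six-membered aromatic ring. C2 is the carbon of the methyl radical. In the substrate C8 bears a hydrogen and stands between C6, which carries the amide nitrogen, and C3, which carries the sulfur. In the product as drawn, C8 carries both the methyl group and its hydrogen, and C6-C8 and C3-C8 are single bonds.

The forecaster judged the methyl radical small, reactive and nearly neutral in polarity. It expected polar effects to be modest. The forecaster thought the main cost would be the partial loss of aromatic character in the benzene ring. It reasoned that the strong new carbon-carbon bond would offset this cost. Two features should lower the barrier slightly below that of plain benzene. The forecaster argued that the lone pair of the amide nitrogen on C6 would stabilize the developing spin. It reasoned that the fused thiazole would extend delocalization and leave the benzo ring less aromatic than benzene. The amide neighbour should add only mild hindrance, since C8 itself bears only hydrogen. The electronic barrier should be moderate. The forecaster reasoned that zero-point changes would add a little to it. It expected the loss of translational and rotational entropy on joining two species to dominate the free energy barrier. The forecaster concluded that a clearly exothermic step should have an early transition state. It pictured a long forming bond and only slight pyramidalization at C8.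

The neural network potential OrbMol v2 produced both energies and geometries. For the step at hand, the scale is gas-phase free energy (Grimme's treatment of low modes, 298 K, 1 atm), from the separate molecules. The computation shows a barrier of 16.8 kcal/mol. The blind forecast of 16.0 kcal/mol for the barrier lies 0.8 kcal/mol under the calculated value. Next comes a reaction energy that comes to -8.5 kcal/mol between the separated, relaxed molecules of both sides. The path began from one starting conformer.

The geometries give the bonds around the attacked carbon. The reactant geometry has C6-C8 of length 1.38 Å at the path's reactant end and C3-C8 at 1.39 Å at the path's start. The product has C6-C8 at 1.51 Å at the path's product end, C3-C8 at 1.50 Å at the path's end and C8-C2 at 1.54 Å at the product end of the path. The transition state has C6-C8 of length 1.41 Å in the transition structure and C3-C8 at 1.41 Å at the saddle point. The new bond there appears as C8-C2 at 2.22 Å in the transition state. The forecast of 2.29 Å for C8-C2 is 0.07 Å longer than the calculated value. The potential imitates ωB97M-V in def2-TZVPD. To agree with DFT on steps of this kind, the energy of the separated reactants was raised by four tenths of a kcal/mol.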